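Two molecules are on the board, and both paths start from this one pair: `CC(C)/[CH:4]=[S+:2]/[O-:7]` and `CC(=O)OC[C:6]#[C:3]C`. Let us read them slowly. In the sulfur compound, C4 carries a hydrogen and an isopropyl group and is double-bonded to S2, and S2 is bonded to O7. In the alkyne, C6 and C3 share the triple bond; C6 carries the methylene of the ester arm, and C3 carries a methyl group. The two ends of the three-atom unit are C4 and O7, and the two ends of the triple bond are C6 and C3. Two pairings are possible, and that is the fork.

On path 2 we pair C4 with C6 and O7 with C3: `CC(C)/[CH:4]=[S+:2]/[O-:7].CC(=O)OC[C:6]#[C:3]C>>CC(=O)OC[C:6]1=[C:3](C)[O:7][S:2][C@@H:4]1C(C)C`. C4-C6 forms and O7-C3 forms. On path 1 the partners swap: `CC(C)/[CH:4]=[S+:2]/[O-:7].CC(=O)OC[C:6]#[C:3]C>>CC(=O)OC[C:6]1=[C:3](C)[C@H:4](C(C)C)[S:2][O:7]1`. C4-C3 forms and O7-C6 forms. Both products hold a five-membered ring of C4, S2, O7, C6 and C3. In each, C4-S2 drops to a single bond, and C6 and C3 are left joined by a double bond in the ring. In the product of path 2, O7 is bonded to the ring carbon that bears the methyl group, and C4 is bonded to the carbon that bears the ester arm. In the product of path 1 these two contacts are exchanged, with O7 on the carbon of the ester arm and C4 on the carbon of the methyl group. The isopropyl group stays on C4 in both products, and C4 is a stereocentre in each.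

That leaves four open questions on the board. How long are the forming bonds at each transition state? How far has each path come there? How high is each barrier, counted from the pair we started with? And how do the two products compare in energy?

Take path 2 to its saddle point, with C4 approaching C6 and O7 approaching C3. The optimised structure has 2.25 Å for C4-C6 and 2.18 Å for O7-C3 at the transition state of path 2. Path 1 brings C4 toward C3 and O7 toward C6, and its saddle point shows 2.23 Å for C4-C3 and 2.19 Å for O7-C6 at the transition state of path 1.

Now the bonds need a yardstick: bond orders are Wiberg bond orders in the IAO basis, at B3LYP-D3(BJ)/def2-SVP. How far along the way to the products are these two structures? The transition state is early in both paths. Laid beside each other, the two paths are about the same in the mean share of their change in bond order that the two forming bonds have made and the synchronicity, all at the transition state.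

Next comes the height of the two saddle points, and with it the convention for every energy on our board: the level is ωB97M-V/def2-TZVP//B3LYP-D3(BJ)/def2-SVP in the gas phase and the energies are given in electronic energy, unless something else is named; a barrier is counted from the separated molecules. Path 2 and path 1 now receive their barriers: the barrier in electronic energy above the separated molecules at ωB97M-V/def2-TZVP//B3LYP-D3(BJ)/def2-SVP in the gas phase on path 2, 20.7 kcal/mol, and that on path 1, 20.9 kcal/mol, are about the same. Written as a gap, the barrier in electronic energy above the separated molecules at ωB97M-V/def2-TZVP//B3LYP-D3(BJ)/def2-SVP in the gas phase of path 1 and that of path 2 lie 0.2 kcal/mol apart, which counts as about the same. For the fork as a whole, path 2 and path 1 lie too close to name a winner.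

The last open question concerns the two five-membered rings themselves. Here the reaction energy in electronic energy between the separate, relaxed molecules of the two sides at ωB97M-V/def2-TZVP//B3LYP-D3(BJ)/def2-SVP in the gas phase on path 2, -57.7 kcal/mol, is lower than that on path 1, -54.5 kcal/mol.

We finish with the method behind the geometries, where the barrier in electronic energy above the separated molecules at B3LYP-D3(BJ)/def2-SVP in the gas phase on path 2, 9.6 kcal/mol, and that on path 1, 10.3 kcal/mol, are about the same.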